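`Br/[CH:4]=[CH:9]/[CH:8]=[CH2:6].COc1ccccc1[CH:5]=[O:3]`

Bromine sits on C4 of the diene `Br/[CH:4]=[CH:9]/[CH:8]=[CH2:6]`, at one end of the four-carbon chain, and the other end, C6, is a methylene end. In `COc1ccccc1[CH:5]=[O:3]` the carbonyl carbon C5 bears a benzene ring, and the ring position next to the point of attachment carries a methoxy group; O3 is the carbonyl oxygen. The two molecules join to `COc1ccccc1[C@@H:5]1[C@H:4](Br)[CH:9]=[CH:8][CH2:6][O:3]1`, where C4 keeps its bromine and C5 keeps its aryl ring.

As drawn, from left to right, this step is a hetero-Diels-Alder reaction of a diene with a heterodienophile.

Which bonds have to change? Two new bonds are needed: C4-C5 forms and C6-O3 forms, and the product has a ring of six atoms. C5-O3 drops to a single bond, C4-C9 drops to a single bond and C8-C6 drops to a single bond, while C9-C8 rises to a double bond.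

Where do the structures come from? The saddle point and the minima on both sides were optimised at B3LYP-D3(BJ)/def2-SVP in the gas phase. At the saddle point the reacting atoms form a ring of six atoms, and the arrangement is endo. How high is the barrier on this path, what is the reaction energy, and what becomes of both numbers when other levels are evaluated on those structures?

Unless the sentence names something else, read every energy as electronic energy at B3LYP-D3(BJ)/def2-SVP in the gas phase and every barrier as measured from the separated molecules. The optimised structures carry a 20.2 kcal/mol barrier above the separated molecules, in electronic energy at B3LYP-D3(BJ)/def2-SVP in the gas phase. For the step from one side to the other, the calculation arrives at a -24.8 kcal/mol reaction energy between the separate, relaxed molecules of the two sides, in electronic energy at B3LYP-D3(BJ)/def2-SVP in the gas phase.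

Now the basis set. The single points begin with B3LYP-D3(BJ)/6-31G(d). What barrier belongs to this level? Here the saddle point stands at a 20.1 kcal/mol barrier above the separated molecules, in electronic energy at B3LYP-D3(BJ)/6-31G(d)//B3LYP-D3(BJ)/def2-SVP in the gas phase. The step comes out with a -24.9 kcal/mol reaction energy between the separate, relaxed molecules of the two sides, in electronic energy at B3LYP-D3(BJ)/6-31G(d)//B3LYP-D3(BJ)/def2-SVP in the gas phase. In terms of the shift, going from B3LYP-D3(BJ)/def2-SVP to B3LYP-D3(BJ)/6-31G(d)//B3LYP-D3(BJ)/def2-SVP, in electronic energy in the gas phase, moves the barrier, counted from the separated molecules, by 0.1 kcal/mol: the two values count as about the same.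

A second basis set is next, at B3LYP-D3(BJ)/def2-TZVP. What does this single point give on the same structures? It yields a 24.2 kcal/mol barrier above the separated molecules, in electronic energy at B3LYP-D3(BJ)/def2-TZVP//B3LYP-D3(BJ)/def2-SVP in the gas phase. Beside that barrier stands a -18.4 kcal/mol reaction energy between the separate, relaxed molecules of the two sides, in electronic energy at B3LYP-D3(BJ)/def2-TZVP//B3LYP-D3(BJ)/def2-SVP in the gas phase. For the shift, going from B3LYP-D3(BJ)/def2-SVP to B3LYP-D3(BJ)/def2-TZVP//B3LYP-D3(BJ)/def2-SVP, in electronic energy in the gas phase, raises the barrier, counted from the separated molecules, by 4.0 kcal/mol.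

That leaves a second functional, in the level ωB97X-D/def2-TZVP. Which two numbers does it give for this saddle point and this step? On those geometries it yields a 28.2 kcal/mol barrier above the separated molecules, in electronic energy at ωB97X-D/def2-TZVP//B3LYP-D3(BJ)/def2-SVP in the gas phase. With it comes a -23.3 kcal/mol reaction energy between the separate, relaxed molecules of the two sides, in electronic energy at ωB97X-D/def2-TZVP//B3LYP-D3(BJ)/def2-SVP in the gas phase. For the shift, going from B3LYP-D3(BJ)/def2-SVP to ωB97X-D/def2-TZVP//B3LYP-D3(BJ)/def2-SVP, in electronic energy in the gas phase, raises the barrier, counted from the separated molecules, by 8.0 kcal/mol.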